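Problem. An N-hydroxy amine that carries a methyl and an isopropyl group on nitrogen meets formamide, and the two join into one molecule: `C[N:3](O)[CH:6](C)C.N[CH:4]=[O:7]>>C[N:3](O)[C@@H:4](N)[O:7][CH:6](C)C`. How high is the barrier, and what is the reaction energy? The answer is wanted in the following convention. The RGD1 data set gives the saddle point and the energies: electronic energies at B3LYP-D3/TZVP in the gas phase, each side as the set optimised it, each molecule on its own. Ours, on the set's geometries, are the bond orders (Wiberg, IAO basis) and the IAO charges, at B3LYP-D3(BJ)/def2-SVP. The set assigned the saddle point to this reaction with a trained classifier, and it reports no path followed from it at a DFT level.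

Solution. Begin with the drawn structures. In the reactants N3 is bonded to the isopropyl carbon C6, and C4 is doubly bonded to O7. In the product N3 sits on C4, O7 sits on C6, and N3 and C6 are no longer bonded. So N3-C4 forms, C6-O7 forms, C6-N3 breaks, and C4-O7 drops to a single bond. The four reacting atoms form a ring of four at the transition state.

What would one expect from that alone? The forecaster reasoned that swapping a single bond against a double bond in so small a ring should be very costly. It reasoned that C6 would have to be taken by oxygen from the same side as the leaving nitrogen, with poor overlap. The forecaster thought the formamide carbon a weak partner for nitrogen, and it thought a neutral amine nitrogen a poor leaving group. It expected some relief because C6 is secondary and could carry some positive character. For the geometry, the forecaster expected the nitrogen lone pair to engage C4 readily, so that this contact should be close to a single bond. The forecaster pictured C6 as a cation-like centre between N3 and O7, so that its contact with oxygen should be long.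

Now the geometry of the four-membered ring, where the optimised saddle point has 1.53 Å for N3-C4 and 2.26 Å for C6-O7 and 2.35 Å for C6-N3 at the transition state. For the nitrogen-to-carbonyl contact, the forecast of 1.55 Å for N3-C4 came out 0.02 Å too long, which counts as a hit. The forecast of 2.10 Å for C6-O7 came out 0.16 Å too short. The bond orders tell how far each contact counts as a bond: the bond order of C6-O7 at the transition state, 0.34, is smaller than that of N3-C4, 0.84.

Next the energies. The calculation finds a 61.6 kcal/mol barrier above the separate reactants. On that height, the blind forecast of 82.0 kcal/mol for the barrier came out 20.4 kcal/mol too high. Between the two sides there is a reaction energy that comes to 8.6 kcal/mol. For the way back the set has a reverse barrier above the product that comes to 53.0 kcal/mol.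

Answer: a barrier of 61.6 kcal/mol above the separate reactants at B3LYP-D3/TZVP; a reaction energy of 8.6 kcal/mol at B3LYP-D3/TZVP.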